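For the step `COC(=O)C[N+:2](=[CH2:7])[O-:9].N#CC[N:5]=[CH2:3]>>COC(=O)C[N:2]1[CH2:7][N:5](CC#N)[CH2:3][O:9]1`, which bonds change, what does the transition state look like, how high is the barrier, and where does the step end?

C7-N5 and O9-C3 have to form, and the drawing shows no bond that breaks outright. C7-N2 drops to a single bond, and N5-C3 drops to a single bond. The new ring holds N2, C7, N5, C3 and O9, five atoms. The step drawn here, read from left to right, is a 1,3-dipolar cycloaddition of a nitrone to an imine. Partner A is `[CH2:7]=[N+:2]([O-:9])CC(=O)OC`, which bears N2, C7 and O9, and partner B is `[CH2:3]=[N:5]CC#N`, which bears C3 and N5.

On partner A, N2 carries a methylene that leads to the ester group; on partner B, N5 carries a methylene that leads to the cyano group. C7 and C3, the two carbons of the new ring, are plain methylene ends. Each new bond joins one of these carbons to a heteroatom: C7 goes to N5, and C3 goes to O9.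

By bond order is meant the Wiberg bond order in the IAO basis, by charge the IAO charge, at B3LYP-D3(BJ)/def2-SVP. Two questions are open now: how many stages does the path have, and how far has each new bond come at the saddle point? Along the path the bonds change in one stage. At the transition state the reacting atoms form a ring of five atoms, in the exo arrangement. The optimised structure has lengths of 2.09 Å for C7-N5 and 1.96 Å for O9-C3 at the transition state. The finished ring has a C7-N5 distance of 1.47 Å at the product end of the path and an O9-C3 distance of 1.43 Å. The new links carry a C7-N5 bond order of 0.38 at the transition state and an O9-C3 bond order of 0.44. The saddle point also shows a C7-N2 bond order of 1.41, an N5-C3 bond order of 1.50 and an N2-O9 bond order of 1.14. As for progress, C7-N5 has made 40% of its change in bond order, and O9-C3 has made 45% of its change in bond order. The whole structure has a synchronicity of 0.94 at the transition state.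

Where does that place the saddle point between the two ends? On average the two forming bonds stand at 42% of their change in bond order at the transition state, and this is a central transition state.

Which partner gives electrons on the way there? Partner A has given up 0.08 e of charge at the transition state, and partner B has taken up 0.08 e of charge at the transition state. On the methylene end of partner A, the calculation has -0.26 e on C7 at the reactant end of the path and -0.11 e on C7 at the transition state. On the nitrogen of partner B, it has -0.26 e on N5 at the reactant end of the path and -0.33 e on N5 at the transition state.

How high is the barrier? Unless something else is named, barriers are counted from the separated molecules and given in electronic energy, in the gas phase, at ωB97M-V/def2-TZVP//B3LYP-D3(BJ)/def2-SVP. The climb comes out as a barrier of 8.7 kcal/mol at ωB97M-V/def2-TZVP//B3LYP-D3(BJ)/def2-SVP in the gas phase, in electronic energy, above the separated molecules.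

What does it cost to bend each partner into shape? The electronic distortion energy of partner B at B3LYP-D3(BJ)/def2-SVP in the gas phase, 8.3 kcal/mol, is smaller than that of partner A, 17.6 kcal/mol. What comes back from their contact? The pair shows an electronic interaction energy of -20.8 kcal/mol between the two distorted partners at the transition state at B3LYP-D3(BJ)/def2-SVP in the gas phase.

Where does the step end? The step closes with a reaction energy of -30.2 kcal/mol at ωB97M-V/def2-TZVP//B3LYP-D3(BJ)/def2-SVP in the gas phase, in electronic energy, between the separate, relaxed molecules of the two sides.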